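Bonds to make and break, by label, in `C/[C:7](=[CH:4]/[C:5](C(F)(F)F)=[O:9])[O:6][C:3](=O)C1CC1>>C[C:7](/[CH:4]=[C:5](/C(F)(F)F)[O:9][C:3](=O)C1CC1)=[O:6]`: O9-C3 forms and O6-C3 breaks, with the acyl carbon C3 passing from O6 to O9. Now the reactant, atom by atom. It has a carbon-carbon double bond between C7 and C4. C7 bears a methyl group and O6, and O6 carries the acyl group. That acyl group is C3 with its own carbonyl oxygen and a cyclopropyl ring attached. C4 bears one hydrogen and links C7 to C5. C5 is a ketone carbon, double-bonded to O9, and its other substituent is a trifluoromethyl group. The atoms O6, C7, C4, C5 and O9 make up a chain, and C3 is bonded to its O6 end. Along that chain the bonding rearranges: C4-C7 drops to a single bond, C5-C4 rises to a double bond, O9-C5 drops to a single bond and C7-O6 rises to a double bond. What is new in the product is the ketone at C7 and the acyl group that O9 now holds on C5. As drawn, this reaction is a 1,5-shift of an acyl group between the two oxygens of an enol ester of a 1,3-dicarbonyl compound; a card (a summary in numbers, counted over reactions of one class) of that class is counted over 35 such reactions that we have computed ourselves; they all start from an enol formate, acetate or other ester formed at the acetyl group of a 1,3-diketone, or an enol acetate formed at the formyl group of a 3-oxoaldehyde; in all they have 14 to 23 non-hydrogen atoms. Electronic energies throughout, at ωB97M-V/def2-TZVP//B3LYP-D3(BJ)/def2-SVP in the gas phase; barriers are measured from the minimum at the reactant end of the path. On the card the middle eight tenths of the barriers run from 12.4 kcal/mol to 16.6 kcal/mol, around a median of 14.5 kcal/mol. For a member left out, the estimate by the others' median lies 1.1 kcal/mol from its calculated barrier on the mean; it comes within two kcal/mol for 77% of the members. The estimate for this reaction is 14.5 kcal/mol: the median of the members beside it. Computed for this reaction itself, the barrier is 16.9 kcal/mol. Of the card's barriers eight in ten fill a range, and this one lies over its upper end. Estimate and calculation lie 2.4 kcal/mol apart, the estimate too low; on the mean the card errs by 1.1 kcal/mol, so this miss is the larger. At the saddle point, for O9-C3 the card's middle eight tenths run from 1.67 Å to 1.78 Å, the card's estimate is 1.75 Å, the calculated length 1.78 Å; for O6-C3 the card's middle eight tenths run from 1.68 Å to 1.80 Å, the card's estimate is 1.76 Å, the calculated length 1.79 Å.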